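`C[C:7]1(C)[N:4]=[N:5][C:2](C#N)(C#N)[S:3]1`

Bonds to break: C7-N4 and N5-C2, with no new atom pair to join, in `C[C:7]1(C)[N:4]=[N:5][C:2](C#N)(C#N)[S:3]1>>C[C:7](C)=[S+:3][C-:2](C#N)C#N.[N:4]#[N:5]`. As drawn, from left to right, this step is a loss of dinitrogen from a 2,5-dihydro-1,3,4-thiadiazole to a reactive thiocarbonyl ylide, which goes on to a thiirane in the Barton-Kellogg olefination. The reactant, `C[C:7]1(C)[N:4]=[N:5][C:2](C#N)(C#N)[S:3]1`, is a five-membered ring of C7, N4, N5, C2 and S3. N4 and N5 are joined by a double bond, and S3 is the lone sulfur, bridging the two ring carbons. C7 carries two methyl groups and is bonded to N4 and S3. C2 carries two cyano groups and is bonded to N5 and S3. Neither ring carbon has a hydrogen, and neither nitrogen has a substituent. Cutting C7-N4 and N5-C2 takes the nitrogen pair out of the ring as a separate molecule, `[N:4]#[N:5]`, in which N4-N5 is a triple bond. The other product is open-chain, `C[C:7](C)=[S+:3][C-:2](C#N)C#N`: C7-S3 rises to a double bond, S3 now bears a formal positive charge, and C2 bears a formal negative charge beside its two cyano groups. The class here is one where one molecule passes through the saddle point; the barriers stand above the reactant at its lowest located minimum, and B3LYP-D3(BJ)/def2-SVP, gas phase, supplied energies, geometries and harmonic frequencies. The energy that vibrations keep at absolute zero, the zero-point energy, differs between starting point and saddle point: that difference is added to the electronic barrier. This step has an electronic barrier of 9.4 kcal/mol; with zero-point energy it stands at 7.6 kcal/mol: a correction of -1.8 kcal/mol. The class is counted over 36 steps: their median correction is -2.5 kcal/mol, and four in five of them fall between -2.8 kcal/mol and -2.3 kcal/mol; the step told here lies over that range. Expect a further step's barrier with zero-point energy to be its electronic barrier less 2.5 kcal/mol, with a margin of 0.3 kcal/mol, as in at least four of five counted steps of the class. Here: 9.4 kcal/mol less 2.5 kcal/mol leaves 6.9 kcal/mol, against 7.6 kcal/mol computed: 0.7 kcal/mol apart, outside the margin.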